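`[CH2:6]=[N+:2]=[N-:7].C[C:8]([N+](=O)[O-])=[CH2:9]>>C[C@@:8]1([N+](=O)[O-])[CH2:6][N:2]=[N:7][CH2:9]1`

`[CH2:6]=[N+:2]=[N-:7].C[Si](C)(C)[C:8](C)=[CH2:9]>>C[Si](C)(C)[C@@:8]1(C)[CH2:6][N:2]=[N:7][CH2:9]1`

Each of the two reactions drawn here, read from left to right, is a 1,3-dipolar cycloaddition of a diazo compound to an alkene.

Both reactions share one diazo compound, diazomethane, a chain of three atoms in which the methylene carbon C6 is joined to the middle nitrogen N2, which bears the formal positive charge, and N2 is joined to the terminal nitrogen N7, which bears the formal negative charge. Both also share the frame of the alkene partner: a methylene end C9 doubly bonded to C8, with a methyl group on C8. In each reaction two bonds form, C6-C8 and N7-C9, joining the two ends of the diazo chain to the two alkene carbons. No bond is drawn as breaking: C6-N2 drops to a single bond, and C8-C9 drops to a single bond. The one group that is changed is the second substituent on C8. The nitro member has a nitro group there, attached through its nitrogen; the trimethylsilyl member has a trimethylsilyl group, attached through its silicon. In each case the group stands directly on an atom that gains a bond, and C9 carries hydrogens alone. Each product is a five-membered ring of C8, C6, N2, N7 and C9, with a nitrogen-nitrogen double bond between N2 and N7 and with C8 holding the methyl group and the changed group.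

Both media use one set of geometries, optimised in the gas phase; a barrier means, for both members, the height above the separated molecules; no lower barrier is named where the two lie within 1.0 kcal/mol; electronic energy and the level B3LYP-D3(BJ)/def2-SVP apply to every barrier here. For the nitro member the barrier in the gas phase is 9.6 kcal/mol, for the trimethylsilyl member it is 12.9 kcal/mol, a gap of 3.3 kcal/mol with the nitro member as the lower. The nitro member comes to a barrier of 9.7 kcal/mol in a conductor-like polarizable continuum model of toluene, the trimethylsilyl member to one of 13.2 kcal/mol; the nitro member's is the lower by 3.5 kcal/mol. Between the gas phase and the conductor-like model of toluene the two barriers move by +0.1 kcal/mol (the nitro member) and +0.3 kcal/mol (the trimethylsilyl member); the gap between the two, counted as the trimethylsilyl member's barrier less the nitro member's, changes from +3.3 kcal/mol to +3.5 kcal/mol, by 0.2 kcal/mol. With 121 pairs of 138 reactions of this class counted, by size, the median move is 0.5 kcal/mol for a barrier and 0.3 kcal/mol for a gap, and eight gaps of ten move by 0.6 kcal/mol or less; 101 of the pairs have a gap that is called in the gas phase: in the conductor-like model of toluene the order is kept in 100 of these, turned round in none and too close to call in 1; the count takes in this pair too. Turning to a further pair of the class, what the gap is in the gas phase serves as the estimate in the conductor-like model of toluene, and eight of ten stay within 0.6 kcal/mol of that; the barriers themselves move somewhat further: 0.5 kcal/mol in the median against 0.3 kcal/mol, less than twice as far; what is counted is what the change of medium does to a pair's gap, not the error of the continuum model. Worked on this pair: a move of 0.2 kcal/mol, within the allowance of 0.6 kcal/mol; and the order stands: the lower barrier is the nitro member's in the gas phase and in the conductor-like model of toluene.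

How often such an estimate holds was counted on some computed cases of the class; for further cases it may hold less often.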